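How far apart do two barriers for one saddle point lie, which way does the correction run, and what margin do I keep on a further step?

Let us start from the drawing, `C[C:6](C)=[CH:3][NH:4][C:8](=O)O>>[H]/[N:4]=[CH:3]/[C:6](C)(C)[C:8](=O)O`: C6 carries two methyl groups and a double bond to C3, C3 carries one hydrogen, and N4, joined to C3, carries one hydrogen and the carboxyl carbon C8, which holds a carbonyl oxygen and a hydroxyl group.

Sorted by what happens to the bonds, this step stands with steps that start from one molecule, from two public data sets, recomputed at one level, in which likewise a carbon-carbon bond forms, a carbon-nitrogen bond breaks, a carbon-nitrogen single bond becomes a double bond and a carbon-carbon double bond becomes a single bond.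

The class takes in which changing bonds share an atom and leaves out all else in a structure; in size the members go up to 10 non-hydrogen atoms.

The reactant is a single molecule, a carbamic acid whose nitrogen also bears an alkene. Its four reacting atoms form a chain, C6, C3, N4, C8, with the two methyl-bearing C6 at one end and the carboxyl carbon at the other. C8-C6 forms, joining the two ends of that chain. N4-C8 breaks, and the carboxyl group parts from nitrogen. N4-C3 rises to a double bond, and C6-C3 drops to a single bond; these two bonds share C3. At the saddle point the reacting atoms form a ring of four atoms. The product is an imine: N4 bears one hydrogen and its double bond to C3, and C6 now has four carbon neighbours, among them the carboxyl carbon.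

One level throughout, B3LYP-D3(BJ)/def2-SVP, gas phase, geometries and harmonic frequencies included; in this class one molecule passes through the saddle point; each barrier is taken from the minimum at the reactant end of the path.

Zero-point energy is what a molecule's vibrations keep at absolute zero; a barrier takes in its change from starting point to saddle point.

This step's barrier: 68.8 kcal/mol in electronic energy, 66.3 kcal/mol with zero-point energy; the correction is -2.5 kcal/mol.

Counted over 194 of the class's steps, the correction has a median of -2.3 kcal/mol; the middle four fifths reach from -3.1 kcal/mol to -1.6 kcal/mol; the step told here lies inside that range.

For a further step of the class: its electronic barrier less 2.3 kcal/mol, margin 0.8 kcal/mol: enough in at least four of five counted steps.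

Checked on this step itself: 66.5 kcal/mol from the rule, 66.3 kcal/mol from the calculation, a distance of 0.2 kcal/mol, inside the margin.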